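One look at the structures, and the forecaster has this in front of it: `C1c2c(c(C)c(OC)c[c:5]2[O-:1])C(N1c1cccc(c1)N)=O.[CH2:2]([Br:8])C=C>>[c:5]1(cc(c(c2C(N(Cc12)c1cc(ccc1)N)=O)C)OC)[O:1][CH2:2]C=C.[Br-:8]`. The forecaster pictured O1 attacking C2 from the back and bromide leaving. I follow its reasoning one step at a time.

Take the attacking oxygen. The forecaster reasoned that the charge on O1 should spread into the ring. It judged that this would make O1 a softer and weaker nucleophile than an alkoxide. The forecaster thought the lactam carbonyl would withdraw charge only inductively. It reasoned that the methoxy group should have little effect. The forecaster concluded that the nucleophile should be a typical, slightly stabilised phenoxide.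

Now the other partner. The forecaster argued that the vinyl group should overlap with the forming and breaking bonds and lower the barrier. It expected bromide to be a good leaving group. The forecaster judged that these points should fix a figure for the barrier.

Then the bond lengths. The forecaster reasoned that a gained carbon-oxygen bond and a fairly stable bromide anion should make the step release energy. It inferred from this how far each bond should be from its normal length at the saddle point. The forecaster reasoned that C2-Br8 should be stretched beyond a normal carbon-bromine length, and that O1-C2 should stand beyond the finished ether bond.

I read the drawing for myself now. O1 carries the formal negative charge and sits on C5 of the ring. C2 is the methylene carbon of the allyl bromide. It carries Br8 and stands next to the vinyl group. O1-C2 forms. C2-Br8 breaks. On the product side, bromide stands alone as an anion.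

In kind, the step is a displacement of halide from an alkyl halide by an aryloxide.

A neural network potential named OrbMol v2 provided both energies and geometries.

I need an energy now: gas-phase electronic energy is meant, measured from the partners' complex, if nothing else is said.

How high is the climb? The calculation arrives at a barrier that comes to 11.9 kcal/mol. The blind guess of 12.0 kcal/mol for the barrier lay 0.1 kcal/mol too high. The path began from one initial conformer.

I turn to the saddle point itself. Charges and Wiberg bond orders were computed with GFN2-xTB. The computed structure shows O1-C2 with a bond order of 0.27 in the transition structure, C2-Br8 with a bond order of 0.48 and C5-O1 with a bond order of 1.31. The angle at C2 is worth a look too, and I find O1-C2-Br8 at 166° in the transition structure.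

Lengths are what I check now. I take C2-Br8. The calculation returns C2-Br8 of length 1.98 Å at the path's reactant end. Next comes C2-Br8 measuring 2.45 Å in the transition state. The guess of 2.35 Å for C2-Br8 proved 0.10 Å too short.

O1-C2 is the other bond to check. The computed ether has an O1-C2 length of 1.44 Å at the product end. Beside it stands O1-C2 measuring 2.09 Å in the transition state. The forecast of 2.00 Å for O1-C2 proved 0.09 Å too short. The potential approximates ωB97M-V in def2-TZVPD.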